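`C=C/[CH:3]=[N+:2](/C)[O-:8].FC[C:9]#[CH:1]>>C=C[C@H:3]1[N:2](C)[O:8][C:9](CF)=[CH:1]1`

`C/[N+:2]([O-:8])=[CH:3]/C1CC1.FC[C:9]#[CH:1]>>C[N:2]1[O:8][C:9](CF)=[CH:1][C@@H:3]1C1CC1`

The two reactions drawn here belong to one class: read from left to right, each is a 1,3-dipolar cycloaddition of a nitrone to an alkyne.

The vinyl member and the cyclopropyl member share their alkyne and their reacting atoms. The alkyne is a terminal one: C1 carries hydrogen, and C9 carries a fluoromethyl group. In each nitrone, C3 is doubly bonded to N2, N2 carries a methyl group and a formal positive charge, and O8 is bonded to N2 and carries a formal negative charge. In both reactions two bonds form, C3-C1 and O8-C9. No connection between atoms is lost: C3-N2 drops to a single bond, and C1-C9 goes from a triple bond to a double bond. The one group that is changed stands directly on C3, an atom that takes up a new bond. In the vinyl member it is a two-carbon chain with its own carbon-carbon double bond; in the cyclopropyl member it is a ring of three carbons, joined to C3 through one ring carbon. Each product is a neutral five-membered ring of O8, N2, C3, C1 and C9, and its C3 is a stereocentre bearing the intact vinyl or cyclopropyl group.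

All barriers here are electronic energies in the gas phase; no structure is optimised anew for either level: the geometries are those of B3LYP-D3(BJ)/def2-SVP; the zero of both barriers is the separated molecules; which barrier is the lower is said only for gaps over 1.0 kcal/mol. At B3LYP-D3(BJ)/def2-SVP the barrier is 8.0 kcal/mol for the vinyl member and 5.4 kcal/mol for the cyclopropyl member: the two lie 2.6 kcal/mol apart, and the cyclopropyl member has the lower barrier. The barriers at B3LYP-D3(BJ)/def2-TZVP are 12.8 kcal/mol for the vinyl member and 10.5 kcal/mol for the cyclopropyl member; the cyclopropyl member's is the lower by 2.3 kcal/mol. Set against B3LYP-D3(BJ)/def2-SVP, B3LYP-D3(BJ)/def2-TZVP moves the vinyl member's barrier by +4.8 kcal/mol and the cyclopropyl member's by +5.1 kcal/mol; taken as the cyclopropyl member's barrier less the vinyl member's, the gap is -2.6 kcal/mol at B3LYP-D3(BJ)/def2-SVP and -2.3 kcal/mol at B3LYP-D3(BJ)/def2-TZVP, a move of 0.3 kcal/mol. Over 266 counted pairs, made of 274 reactions of this class, the median size of a barrier's move is 4.9 kcal/mol, that of a gap's move 0.4 kcal/mol; 0.8 kcal/mol or less is the move of eight gaps in ten; counted over the 183 pairs whose gap is called at B3LYP-D3(BJ)/def2-SVP: the same order at B3LYP-D3(BJ)/def2-TZVP in 165, the other order in none, too close to call in 18; the count takes in this pair too. If a further pair of this class is in question, the gap at B3LYP-D3(BJ)/def2-SVP stands for the gap at B3LYP-D3(BJ)/def2-TZVP, give or take 0.8 kcal/mol in eight cases of ten; a single barrier is another matter: its median move, 4.9 kcal/mol, is at least twice the gap's, 0.4 kcal/mol; these numbers are on the change of level alone, not on how true either level is. Here the gap moves by 0.3 kcal/mol, which is within the allowance of 0.8 kcal/mol; and the order stands: the lower barrier is the cyclopropyl member's at B3LYP-D3(BJ)/def2-SVP and at B3LYP-D3(BJ)/def2-TZVP.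

How often such an estimate holds was counted on some computed cases of the class; for further cases it may hold less often.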